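`O=[N+]([O-])/[CH:1]=[CH:4]/[CH:2]=[CH2:6].C1CC1[CH:8]=[O:7]`

Notes to self, reading the structures as drawn. C1 carries the nitro group, attached through its nitrogen, plus one hydrogen; that nitrogen is drawn with a formal plus charge and one of its oxygens with a formal minus charge. Next along the chain come C4 and C2, each with one hydrogen, and the chain ends at C6, a methylene end. The double bond at the nitro end is drawn trans. This molecule is nitrobutadiene, `C=C/C=C/[N+](=O)[O-]`, labelled `O=[N+]([O-])/[CH:1]=[CH:4]/[CH:2]=[CH2:6]`.

The partner is cyclopropanecarbaldehyde, `O=CC1CC1`, labelled `C1CC1[CH:8]=[O:7]`. Its carbonyl carbon C8 holds one hydrogen and the cyclopropyl group, and O7 is the carbonyl oxygen, with no substituent. The cyclopropyl group is a three-membered carbon ring.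

The whole change: `O=[N+]([O-])/[CH:1]=[CH:4]/[CH:2]=[CH2:6].C1CC1[CH:8]=[O:7]>>O=[N+]([O-])[C@H:1]1[CH:4]=[CH:2][CH2:6][C@@H:8](C2CC2)[O:7]1`. C6-C8 forms, joining the methylene end to the carbonyl carbon. C1-O7 forms, joining the carbon that bears the nitro group to the carbonyl oxygen. In the same step, C8-O7 drops to a single bond, C4-C1 drops to a single bond, C6-C2 drops to a single bond, and C2-C4 rises to a double bond. The reacting atoms make a ring of six atoms at the transition state.

The product is `O=[N+]([O-])[C@H:1]1[CH:4]=[CH:2][CH2:6][C@@H:8](C2CC2)[O:7]1`, a six-membered ring holding one oxygen and one carbon-carbon double bond. Going round from O7: C1 with the nitro group and a hydrogen, then C4 and C2 as the two alkene carbons, then C6 as a ring methylene, then C8 with the cyclopropyl group and a hydrogen, and back to O7. Both substituents end up on the carbons flanking the ring oxygen, and both C1 and C8 are stereocentres as drawn.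

33 reactions that we have computed ourselves make up a card of this reaction's class: each, as drawn, a hetero-Diels-Alder reaction of a diene with a heterodienophile, each with a path that joins its two ends; all of them are computed here along the path that takes the endo approach, and pair butadiene or a 1-substituted open-chain diene with an aliphatic aldehyde. A barrier counts from the separated molecules; all energies are electronic, at ωB97M-V/def2-TZVP//B3LYP-D3(BJ)/def2-SVP in the gas phase. Eight of ten barriers of the card lie between 22.6 kcal/mol and 29.4 kcal/mol; the median is 26.2 kcal/mol. The card's test on itself: each member is left out in turn and given the median of the others; the mean absolute error is 2.4 kcal/mol, and 55% of the estimates lie within two kcal/mol. Left out in its turn, this reaction is given 26.1 kcal/mol. Computed for this reaction itself, the barrier is 30.7 kcal/mol. Among the card's barriers this one lies over the upper end of the span that holds eight of ten. The estimate missed by 4.6 kcal/mol, too low; that is larger than the card's mean error of 2.4 kcal/mol. At the saddle point, C6-C8: between 1.99 Å and 2.15 Å in eight of ten of the card's reactions, 2.06 Å by the card's estimate, 2.01 Å in the calculation; C1-O7: between 1.87 Å and 2.05 Å in eight of ten of the card's reactions, 1.98 Å by the card's estimate, 1.97 Å in the calculation. The saddle point is central, judged by how far the bond changes have come.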